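`CC(C)(C)c1cc[n:3][c:8]([N:2]=[N+:1]=[N-:9])c1`

One bond has to be made here, N3-N9, and none has to be broken outright. N3 is the ring nitrogen of the pyridine and N9 is the terminal nitrogen of the azide, so the end of the side chain closes back onto the ring that carries it. In the same step C8-N2 gains double-bond character. N1-N9 is still there in the product, between the same two atoms.

The starting material is `CC(C)(C)c1cc[n:3][c:8]([N:2]=[N+:1]=[N-:9])c1`, a pyridine with two substituents. The azide sits on C8, the ring carbon right next to N3. It is attached through N2, with N1 in the middle and N9 at the end. As drawn, N1 carries a formal positive charge and N9 a formal negative charge. N3 has no substituent, and C8 has no hydrogen. The other substituent is a tert-butyl group, on the ring carbon opposite N3. One ring carbon with its hydrogen lies between that carbon and C8, and two lie between it and N3. The tert-butyl group is bonded to none of the atoms named so far.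

The product is `CC(C)(C)c1cc[n:3]2[c:8](c1)[n:2][n:1][n:9]2`, an isomer of the starting material: no atom is gained or lost. It has two fused rings, the original six-membered ring and a new five-membered ring of four nitrogens and one carbon. N3 and C8 are the two atoms that both rings share. N2, N1 and N9 make up the rest of the new ring, and the product is drawn with no formal charges. The tert-butyl group stays on its ring carbon in the six-membered ring, and the three ring hydrogens stay on theirs.

A card of this reaction's class is counted over 57 reactions that we have computed ourselves, each with a path that joins its two ends; each is, as drawn, an azide-tetrazole ring closure; all of them start from a 2-azidopyridine with a group at position 4. At ωB97M-V/def2-TZVP//B3LYP-D3(BJ)/def2-SVP in the gas phase, all energies are electronic; a barrier counts from the minimum at the reactant end of the path. The card's barriers have a median of 20.1 kcal/mol; eight of ten lie between 19.7 kcal/mol and 20.4 kcal/mol. Tried on its own members, each left out in turn, the median of the others misses the calculated barrier by 0.2 kcal/mol on the mean; 100% of these estimates lie within two kcal/mol. For this reaction the estimate, the median of the other members, is 20.1 kcal/mol. Its calculated barrier is 20.2 kcal/mol. Among the card's barriers this one lies inside the span that holds eight of ten. The estimate missed by 0.1 kcal/mol, too low; that is about as large as the card's mean error of 0.2 kcal/mol. At the saddle point, for N3-N9 eight of ten of the card's reactions have 1.97 Å to 1.99 Å, the card estimates 1.98 Å, and the calculation gives 1.98 Å. By how far its bonds have changed, this is an early transition state.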